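In `CO[C:9]([O:1][CH2:3][C:8](OC(C)C)=[CH2:5])=[S:6]` a methoxy group and a thiocarbonyl sulfur, S6, sit on C9, and O1 joins C9 to the methylene carbon C3; next to C3 stands C8, which bears an isopropoxy group and a double bond to the methylene end C5. The other side of the arrow is `CO[C:9](=[O:1])[S:6][CH2:5][C:8](OC(C)C)=[CH2:3]`. The step drawn here, read from left to right, is a [3,3] rearrangement of an O-allylic thiono compound to the S-allylic thiolo compound, drawn as one step. The reactant is an ester of the thiocarbonyl carbon C9 with methanol and with an allylic alcohol whose inner carbon, C8, bears the isopropoxy group. C3 and C5 each carry two hydrogens and no further group. In the product, C9 bears O1 as a carbonyl oxygen, the methoxy group and S6; S6 is bonded to the methylene carbon C5, and C8 has its double bond to C3. S6-C5 forms and O1-C3 breaks. C9-O1 rises to a double bond and S6-C9 drops to a single bond; C3-C8 rises to a double bond and C8-C5 drops to a single bond. At the saddle point O1, C3, C8, C5, S6 and C9 form a ring of six atoms, a chair. All barriers rest on electronic energies from B3LYP-D3(BJ)/def2-SVP; nothing was optimised in a solvent model: the gas-phase geometries are kept, and the energy in such a model is computed on them as they are; a barrier is counted from the reactant at its lowest located minimum. This step's barrier stands at 29.9 kcal/mol in the gas phase and at 28.4 kcal/mol in a conductor-like polarizable continuum model of toluene, a shift of -1.5 kcal/mol with the change of medium. Among the steps counted for the class, 367 in all, the shift of the barrier has -0.9 kcal/mol as its median and -1.3 kcal/mol to -0.3 kcal/mol as the span of eight in ten; this step belongs to those counted and lies below that span. With a further step of the class in view, the estimate of the barrier in the conductor-like model of toluene is the value in the gas phase less 0.9 kcal/mol, the margin being 0.6 kcal/mol, the span's greatest distance from the median; the margin speaks of the shift alone and leaves open whether the continuum model is right; with 0.6 kcal/mol of margin on 0.9 kcal/mol, eight cases of ten share the sign of the shift, while its size runs from -1.3 kcal/mol to -0.3 kcal/mol. Taking this step as the case, 29.9 kcal/mol less 0.9 kcal/mol is 29.0 kcal/mol, and the calculation in the conductor-like model of toluene has 28.4 kcal/mol; the two lie 0.6 kcal/mol apart, inside the margin; the barrier in the gas phase, left as it is, lies 1.5 kcal/mol from the value computed in the conductor-like model of toluene; the margin goes by the span's longer side, so a step past the end that lies nearer the median may still be inside it. B3LYP-D3(BJ)/def2-SVP puts this step's gas-phase barrier too low: on the same geometries ωB97M-V/def2-TZVP gives 37.0 kcal/mol.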